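Which barrier belongs to the step `C/[N:7]=[CH:3]/[C:8](=O)[CH3:2]>>C[N:7]1[C:8](=O)[CH:3]1[CH3:2]`, in which C2-C3 and C8-N7 have to be made and C2-C8 has to be broken, and where does that barrier stand among the steps classed with it? The steps classed with this one are steps that start from one molecule, taken from a public data set and computed anew; they share one pattern of bonds with it: a carbon-carbon bond forms, a carbon-nitrogen bond forms, a carbon-carbon bond breaks and a carbon-nitrogen double bond becomes a single bond. The sorting looks at the changing bonds and at which of them share an atom, at nothing beyond in the molecule; the members hold up to 10 non-hydrogen atoms.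

The reactant is an open chain in which an imine is joined directly to a ketone, and it contains no ring. N7 carries a methyl group and is double-bonded to C3, a carbon with one hydrogen. C3 is bound to the carbonyl carbon C8, and C8 bears the carbonyl oxygen and the methyl carbon C2. The double bond is drawn with the methyl group on N7 and the carbon C8 on opposite sides. The methyl carbon C2 has to leave C8 and end up on the neighbouring carbon C3: C2-C8 breaks and C2-C3 forms. C8 takes N7 as its new partner through C8-N7, and C3-N7 drops to a single bond. The product is an aziridinone, with N7, C3 and C8 as the atoms of a new three-membered ring: C8 is the ring's carbonyl carbon, C3 bears its hydrogen and the methyl carbon C2, and N7 bears its methyl group.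

Both barriers are electronic energies in the gas phase, counted from the minimum at the reactant end of the path, on geometries from B3LYP-D3(BJ)/def2-SVP. From M06-2X/def2-TZVP to ωB97M-V/def2-TZVP this step's barrier goes from 79.1 kcal/mol to 80.1 kcal/mol: by +1.0 kcal/mol. Among the 101 steps of its class computed alike the median move is +0.7 kcal/mol; between -1.2 kcal/mol and +2.2 kcal/mol lie eight of ten: this step lies inside that span. Here the allowance outweighs the class's median move, +0.7 kcal/mol; for a next step computed alike expect the barrier at ωB97M-V/def2-TZVP within 1.9 kcal/mol of its barrier at M06-2X/def2-TZVP plus the class's median: eight of ten or more of the counted steps lay inside. Left as it stands, this step's 79.1 kcal/mol at M06-2X/def2-TZVP lies 1.0 kcal/mol from its barrier at ωB97M-V/def2-TZVP; the sum with the median, 79.8 kcal/mol, is 0.3 kcal/mol off, within the allowance. This step is itself among the 101 steps counted.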